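`CC(=O)[N-:7][N+:8](C)=[CH2:9].CC(=O)N[CH:1]=[CH2:2]>>CC(=O)N[C@H:1]1[CH2:9][N:8](C)[N:7](C(C)=O)[CH2:2]1`

`CC(=O)[N-:7][N+:8](C)=[CH2:9].C1CC1[CH:1]=[CH2:2]>>CC(=O)[N:7]1[N:8](C)[CH2:9][C@@H:1](C2CC2)[CH2:2]1`

One class holds both reactions shown: taken from left to right as drawn, either one is a 1,3-dipolar cycloaddition of an azomethine imine to an alkene.

Both reactions have the same left-hand partner, an azomethine imine: N7 carries an acetyl group and a formal negative charge, N8 carries a methyl group and a formal positive charge, and N8 is double-bonded to the methylene carbon C9. The second molecule on the left-hand side of each reaction is a monosubstituted alkene, with C1 double-bonded to the methylene carbon C2. The right-hand side of each reaction is one molecule, a saturated five-membered ring running N7, N8, C9, C1, C2 and back to N7, with both formal charges gone. Two bonds form: C9-C1 and N7-C2 are new bonds. C9-N8 drops to a single bond, and C1-C2 drops to a single bond. The one group that is changed stands on C1, an atom whose bonds change. In the acetamido member it is an acetamido group, joined to C1 through its nitrogen; in the cyclopropyl member it is a cyclopropyl ring, joined to C1 through one ring carbon. On the right-hand side the group stands on C1 again, now a ring carbon bonded to C9 and C2.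

One definition serves both members: right-hand side less left-hand side, taken between the separate, relaxed molecules of the two sides; two reaction energies within 1.0 kcal/mol of each other are too close to call; otherwise the more negative one is named as the lower; the structures of reactants and products were optimised once, at B3LYP-D3(BJ)/def2-SVP, and their harmonic frequencies come from that level too; neither the level nor the medium changes: each number is a reaction energy at B3LYP-D3(BJ)/def2-SVP in the gas phase; free energy is meant at 298.15 K, with each molecule as an ideal gas at 1 atm; both reactions join two molecules into one; the entropy lost with the free motion of two molecules enters only the free energy, with a plus sign.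

The acetamido member's reaction energy in electronic energy amounts to -42.9 kcal/mol, the cyclopropyl member's to -46.3 kcal/mol: a difference of 3.4 kcal/mol, and the cyclopropyl member lies lower.

For the reaction energy in free energy the calculation returns -24.6 kcal/mol for the acetamido member and -28.0 kcal/mol for the cyclopropyl member; the two differ by 3.4 kcal/mol, with the cyclopropyl member the lower.

The difference, the cyclopropyl member's reaction energy less the acetamido member's, is itself a reaction energy: that of a formal exchange, the cyclopropyl member's reaction run forwards and the acetamido member's run backwards.

On going from electronic energy to free energy the reaction energy of the acetamido member shifts by +18.3 kcal/mol, the one of the cyclopropyl member by +18.3 kcal/mol: the difference stays at -3.4 kcal/mol, the same to the tenth.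

In this class, where 113 pairs of 146 reactions are counted, by size, reaction energies shift by 18.5 kcal/mol in the median and differences change by 0.6 kcal/mol; eight in ten differences change by no more than 1.0 kcal/mol; a lower member is named in electronic energy in 82 pairs; in free energy that member stays lower in 72, gives way in none, and the call is too close in 10; this pair was itself counted.

Looking ahead to the next pair of this class, take the difference as it stands in electronic energy and use that value in free energy: eight pairs out of ten stay within 1.0 kcal/mol; in 72 of the 82 ranked pairs the lower member stays the same; the 0.6 kcal/mol of a difference compares with 18.5 kcal/mol for a reaction energy on its own: at least double; the 1.0 kcal/mol reflects how the differences scatter, not how accurate the harmonic treatment is.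

In this pair the difference is the same to the tenth at both settings, within the rule's 1.0 kcal/mol; the ranking is the same both times: the cyclopropyl member lies lower in electronic energy and in free energy.

How often such an estimate holds was counted on some computed cases of the class; for further cases it may hold less often.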